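At the reactant end of the path, every bond stands as drawn on the left of this reaction: `COC(=O)[C:6]#[N+:1][O-:2].C[C:7](c1ncco1)=[S:3]>>COC(=O)[C:6]1=[N:1][O:2][C@@:7](C)(c2ncco2)[S:3]1`. The step drawn here, read from left to right, is a 1,3-dipolar cycloaddition of a nitrile oxide to a thiocarbonyl group.

One molecule on the left is `COC(=O)[C:6]#[N+:1][O-:2]`. Its C6 carries a methyl ester group and is triple-bonded to N1, which bears a formal positive charge; N1 is bonded to O2, which bears a formal negative charge. The other molecule is `C[C:7](c1ncco1)=[S:3]`. Its C7 is double-bonded to S3 and also holds a methyl group and an oxazole ring. On the right stands `COC(=O)[C:6]1=[N:1][O:2][C@@:7](C)(c2ncco2)[S:3]1`, which contains a ring of five atoms: C6, N1, O2, C7 and S3. Two bonds form, C6-S3 and O2-C7. S3-C7 drops to a single bond, and C6-N1 is drawn triple on the left and double on the right.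

Unless something else is named, an energy here is an electronic energy at B3LYP-D3(BJ)/def2-SVP in the gas phase and a barrier is counted from the complex of the two partners. By bond order is meant the Wiberg bond order in the IAO basis. The path can now be followed from the reactant end toward the product end.

With the two forming bonds in view, where on the path does the transition state lie? The transition state lies at 30% of the stretch of the path in which the bonds change. The pairs to look at there are C6 with S3 and O2 with C7. 30% of the way along the stretch of the path in which the bonds change, the electronic energy at B3LYP-D3(BJ)/def2-SVP in the gas phase lies 9.5 kcal/mol above the complex of the two partners; C6-S3 measures 2.38 Å (bond order 0.30), O2-C7 measures 2.60 Å (0.13).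

The calculation assigns the step a 9.5 kcal/mol barrier above the complex of the two partners, in electronic energy at B3LYP-D3(BJ)/def2-SVP in the gas phase. Next to it stands a 10.8 kcal/mol barrier above the complex of the two partners, in electronic energy at ωB97M-V/def2-TZVP//B3LYP-D3(BJ)/def2-SVP in the gas phase.

How far have the two forming bonds come at that saddle point, taken as a pair? At the transition state the two forming bonds stand, on average, at 21% of their change in bond order; under 40% counts as early and over 60% as late, so it is early; the per cent of the stretch measures something else, the place on the way.

Do C6-S3 and O2-C7 change together or one after the other? Along the path O2-C7 lags behind C6-S3. At which places on the stretch does each of them reach the midpoint of its change? C6-S3 is half changed at 43% of the stretch of the path in which the bonds change, and O2-C7 is half changed at 70% of that stretch. In the calculation, along the path the bonds change in one stage.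

Then the bonds to read are again C6-S3 and O2-C7. 74% of the way along the stretch of the path in which the bonds change, the electronic energy at B3LYP-D3(BJ)/def2-SVP in the gas phase lies 6.8 kcal/mol below the complex of the two partners; C6-S3 measures 1.88 Å (bond order 0.90), O2-C7 measures 2.03 Å (0.49). The point at 74% of that stretch is not the path's end: its energy stands 19.1 kcal/mol above the minimum at the product end of the path. The step as a whole has a reaction energy that comes to -25.9 kcal/mol between the minima at the two ends of the path, in electronic energy at B3LYP-D3(BJ)/def2-SVP in the gas phase. With the geometries unchanged, a better level, ωB97M-V/def2-TZVP, gives this step a reaction energy of -38.5 kcal/mol.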